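`FC(F)(F)[C:8]([C@H:1](F)[CH2:4][CH:5]=[CH2:6])=[CH2:9]`

Trust only what is drawn. C1 carries a fluorine atom and a hydrogen, and it is bonded to C4 and to C8. C8, next door, carries the trifluoromethyl group and is double-bonded to the methylene end C9. C4 is a methylene linked to C5, and C5 is double-bonded to the methylene end C6.

The step as drawn is `FC(F)(F)[C:8]([C@H:1](F)[CH2:4][CH:5]=[CH2:6])=[CH2:9]>>FC(F)(F)/[C:8](=[CH:1]/F)[CH2:9][CH2:6][CH:5]=[CH2:4]`. As drawn, from left to right, this step is a Cope rearrangement. Comparing the two sides, the new bond C6-C9 forms and C4-C1 breaks. C1-C8 rises to a double bond and C5-C4 rises to a double bond; C8-C9 drops to a single bond and C6-C5 drops to a single bond.

What can be argued from this alone? From the structures one would expect a single pass over one transition state, with no intermediate. The fluorine on C1 should make C4-C1 easier to stretch. The trifluoromethyl group on C8 should favour a more allyl-like transition state. The forecaster concluded that C4-C1 would change before C6-C9. The forecaster reasoned that a downhill step and an easily stretched breaking bond would balance, which would give a central transition state. Both groups were expected to lower the barrier relative to an unsubstituted parent.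

Those are claims, so they need testing. Unless something else is named, barriers are counted from the minimum at the reactant end of the path and given in electronic energy, in the gas phase, at B3LYP-D3(BJ)/def2-SVP. Also, by bond order is meant the Wiberg bond order in the IAO basis.

How far apart are C6 and C9 when the stretch opens, and how firm is C4-C1? At 2% of the stretch of the path in which the bonds change, the electronic energy at B3LYP-D3(BJ)/def2-SVP in the gas phase is 9.9 kcal/mol above the minimum at the reactant end of the path, with C6-C9 at 2.57 Å (bond order 0.07), C4-C1 at 1.57 Å (0.93).

Where, then, does the saddle point lie? The transition state comes at 53% of the stretch of the path in which the bonds change. The blind forecast that the transition state would be central holds: judged by how far the bond changes have come at the transition state, 51% on average (under 40% early, over 60% late), the transition state is central; the per cent of the stretch says where it lies on the way, which is another measure.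

How high is that saddle point? The calculation puts the climb at a 35.0 kcal/mol barrier at ωB97M-V/def2-TZVP//B3LYP-D3(BJ)/def2-SVP in the gas phase, in electronic energy, above the minimum at the reactant end of the path, and beside it stands a 30.3 kcal/mol barrier at B3LYP-D3(BJ)/def2-SVP in the gas phase, in electronic energy, above the minimum at the reactant end of the path. The blind forecast of 31.0 kcal/mol for the barrier in electronic energy above the minimum at the reactant end of the path at B3LYP-D3(BJ)/def2-SVP in the gas phase was 0.7 kcal/mol too high, which counts as a hit.

Do C6-C9 and C4-C1 change together, or one after the other? The blind forecast that C4-C1 would change before C6-C9 along the path does not hold: along the path C6-C9 changes before C4-C1. Along the path, C6-C9 has made half of its change by 45% of the stretch of the path in which the bonds change, while C4-C1 has made half of its change by 60% of that stretch. At the transition state, C4-C1 is less advanced than C6-C9.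

How many stages does the path run in? The blind forecast that the path would run in one stage holds: the path runs in one stage.

And how do C6-C9 and C4-C1 stand when the stretch closes? At 100% of the stretch of the path in which the bonds change, the electronic energy at B3LYP-D3(BJ)/def2-SVP in the gas phase is 10.1 kcal/mol above the minimum at the reactant end of the path, with C6-C9 at 1.58 Å (bond order 0.94), C4-C1 at 2.52 Å (0.06). The point at 100% of that stretch is not the path's end: its energy stands 10.9 kcal/mol above the minimum at the product end of the path. For the step as a whole, the calculation gives a reaction energy of -0.8 kcal/mol at B3LYP-D3(BJ)/def2-SVP in the gas phase, in electronic energy, between the minima at the two ends of the path.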